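I begin with what holds: every atom keeps its bonded partners on both sides of the step, and the drawing stays the same. Here is `c1[c:4]([NH:6][C:2](=[O:1])C[O:3]c2ccc(cc2)C(=O)c2ccccc2Br)c(ccn1)C`, molecule A. And here is `c1ccc2c(C(=O)N(C2=O)c2cc(F)[c:8]([NH:11][C:10]([c:9]3[c:14](cc[o:13]3)C)=[O:12])c(F)c2)c1`, molecule B. The step, each time, is a turn about the bond from carbon to nitrogen of an N-aryl amide. In both drawings I see a carbonyl carbon bonded to a nitrogen, and that nitrogen carries a hydrogen and an aromatic ring. Energies and coordinates were produced by a neural network potential, OrbMol v2. The surroundings of the axis differ. In molecule A, C2 carries a methylene group that leads to the ether oxygen O3, and N6 holds a pyridine ring with a methyl group on the ring carbon beside C4. In molecule B, C10 is bonded directly to C9 of a furan ring, the ring oxygen O13 sits beside C9, and N11 holds a phenyl ring with fluorine on both carbons beside C8. I plan to follow three things in each molecule: the sides, the axis, and the contact between the amide hydrogen and the oxygen on the acyl side.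

I take molecule A first. In the form it leaves C4 of molecule A stands on the side of O1, and in the form it reaches H6 does. The group joined through C4-N6 of molecule A turns as well. In the form it leaves C2-N6 of molecule A is 1.36 Å, at the saddle point 1.43 Å, in the form it reaches 1.36 Å. The distance H6···O3 of molecule A goes from 2.3 Å in the form it leaves to 3.2 Å at the transition state and to 3.9 Å in the form it reaches. OrbMol v2 stands in for ωB97M-V in def2-TZVPD.

Now molecule B. In the form it leaves C8 of molecule B stands on the side of O12, and in the form it reaches H11 does. N11-C8 of molecule B turns as well on the way. At the saddle point both groups on N11 of molecule B lean toward O12, one on each face of the carbonyl plane. The torsion O12-C10-N11-H11 of molecule B goes from about 165° in the form it leaves to 61° in the transition state and to about 10° in the form it reaches. The dihedral angle O12-C10-N11-C8 of molecule B moves from about 5° through -66° in the transition state to about -165°. In the form it leaves C10-N11 of molecule B is 1.38 Å, at the transition state 1.45 Å, in the form it reaches 1.38 Å. In the form it leaves the sum of the three bond angles at N11 of molecule B is 358°, at the saddle point about 340°, in the form it reaches 360°. C10-C9 of molecule B reads 1.45 Å at the transition state, against 1.47 Å in the form it leaves and 1.47 Å in the form it reaches. The distance H11···O13 of molecule B moves from 2.2 Å through 3.4 Å at the saddle to 3.8 Å. In the form it leaves the departure from flat about C9-C10 of molecule B is about 0°, at the transition state about 0°, in the form it reaches about 15°.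

Barriers count from the starting form, in gas-phase electronic energy. The energies give a 19.2 kcal/mol barrier for molecule A and a barrier of 13.3 kcal/mol for molecule B. A single starting conformer stands behind each barrier. The second minimum of molecule A sits 1.5 kcal/mol above the first. Counted from the start, the final form of molecule B is 3.2 kcal/mol higher. From molecule B to molecule A the barrier goes up by 5.9 kcal/mol. Far out on the chains, molecule A carries a bromobenzoyl group on its phenyl ether, and molecule B carries a phthalimide group on its phenyl ring. These molecules differ in more than the groups beside the axis. I also note a return barrier of molecule B of 10.1 kcal/mol. Each molecule has one computed transition state here, and others may exist.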